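The forecaster thought first of a cycloaddition in which a three-atom unit adds across an alkene. The drawn structures show as much: partner A is `C[N-:2][N+:1]#[C:6]C(F)(F)F`, which bears N1, N2 and C6, and partner B is `C/[CH:5]=[CH:9]/C=O`, which bears C5 and C9. In partner A the carbon C6 carries the trifluoromethyl group and the nitrogen N2 carries a methyl group, with N1 between them. In partner B the carbon C5 carries a methyl group and C9 carries the aldehyde group. The product `C[C@@H:5]1[C:6](C(F)(F)F)=[N:1][N:2](C)[C@H:9]1C=O` holds a five-membered ring, closed by two new bonds: C6-C5 forms, and N2-C9 forms.

On the geometry, the forecaster reasoned that the carbon end of partner A would be its more nucleophilic terminus. It reasoned further that C5 would be the more electrophilic carbon of the alkene, since C5 lies at the far end of the conjugated aldehyde. The contact between C6 and C5 was therefore expected to be the tighter of the two at the saddle point, and the contact between N2 and C9 was expected to be clearly more open. Both distances were expected to lie well beyond those of finished single bonds, and the forecaster pictured an early transition state with only mild pyramidalisation of the reacting carbons.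

On the barrier, the forecaster argued that the trifluoromethyl group would make partner A a poorer donor, while the aldehyde group would make partner B a good acceptor. This pairing should push the barrier somewhat above that of a plain analogue of partner A, in the forecaster's view. The forecaster judged that additions of this family would nonetheless stay intrinsically easy. For the arrangement with the aldehyde carbonyl s-trans to the reacting double bond, it expected conjugation in partner B to be kept, and it expected the methyl group on N2 to disturb the barrier only slightly.

The calculation can now be taken up item by item, beginning with the course of the reaction: the path runs in one stage. The optimised saddle point, with the aldehyde carbonyl s-trans to the reacting double bond, has a C6-C5 distance of 2.29 Å at the transition state, against a C6-C5 distance of 1.52 Å at the product end of the path. For this carbon-carbon contact, the blind forecast of 2.20 Å for C6-C5 at the transition state came out 0.09 Å too short, which counts as a hit. The other contact of the ring stands at an N2-C9 distance of 2.52 Å, to be set beside an N2-C9 distance of 1.47 Å at the product end of the path. The blind forecast of 2.50 Å for N2-C9 at the transition state came out 0.02 Å too short, which counts as a hit.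

How far has the bonding come at this point? A convention is needed here: bond orders are Wiberg bond orders in the IAO basis and charges are IAO charges, at B3LYP-D3(BJ)/def2-SVP. By this measure, C6-C5 has made 26% of its change in bond order at the transition state, and N2-C9 has made 15% of its change in bond order. Within the two partners, the saddle point shows a C5-C9 bond order of 1.59 and an N2-N1 bond order of 1.56. Over both new bonds, the two forming bonds have made 21% of their change in bond order on average. As to the position of the saddle point along the path, the blind forecast that the transition state would be early holds: this is an early transition state.

There remains the energy, and its convention comes with it: unless something else is named, an energy here is an electronic energy at ωB97M-V/def2-TZVP on geometries from B3LYP-D3(BJ)/def2-SVP in the gas phase, and a barrier is counted from the separated molecules. A decomposition is available for the saddle point. The calculation assigns an electronic distortion energy of partner A of 10.2 kcal/mol at B3LYP-D3(BJ)/def2-SVP in the gas phase. Beside it stands an electronic distortion energy of partner B of 4.4 kcal/mol at B3LYP-D3(BJ)/def2-SVP in the gas phase. Set against these is an electronic interaction energy of -15.2 kcal/mol between the two distorted partners at the transition state at B3LYP-D3(BJ)/def2-SVP in the gas phase. On the frontier orbitals, the gap from the HOMO of partner A to the LUMO of partner B at B3LYP-D3(BJ)/def2-SVP, 5.4 eV, and the gap from the HOMO of partner B to the LUMO of partner A at B3LYP-D3(BJ)/def2-SVP, 5.5 eV, are about the same. In charge, partner A has given up 0.08 e of charge at the transition state. The ring closure as a whole comes with a -69.3 kcal/mol reaction energy in electronic energy between the separate, relaxed molecules of the two sides at ωB97M-V/def2-TZVP//B3LYP-D3(BJ)/def2-SVP in the gas phase. Several functionals were applied to the height of the saddle point: on the geometries optimised at B3LYP-D3(BJ)/def2-SVP, the saddle point's and those of the minima on both sides, the barrier in electronic energy above the separated molecules in the gas phase comes to -0.5 kcal/mol at B3LYP-D3(BJ)/def2-SVP, 6.7 kcal/mol at M06-2X/def2-TZVP, 3.1 kcal/mol at PBE0-D3(BJ)/def2-TZVP, 4.6 kcal/mol at ωB97X-D/6-311+G(d,p) and 5.2 kcal/mol at ωB97M-V/def2-TZVP. With regard to that last value, the blind forecast of 12.0 kcal/mol for the barrier in electronic energy above the separated molecules at ωB97M-V/def2-TZVP//B3LYP-D3(BJ)/def2-SVP in the gas phase came out 6.8 kcal/mol too high.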